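I have one pair of starting structures, `CC(=O)O/[CH:9]=[CH:6]/[CH:4]=[CH2:8]` and `NC(=O)[CH:7]=[CH2:3]`, and four ways to join them. The diene runs C9, C6, C4, C8, with double bonds at C6-C9 and C8-C4. It carries the acetoxy group on C9 and has a methylene end at C8. The other molecule has its double bond at C7-C3, with the amide group on C7 and a methylene end at C3.

Two bonds form on every path, and the pairing of the ends is the fork. On the ortho paths C8-C3 and C9-C7 form, as in `CC(=O)O/[CH:9]=[CH:6]/[CH:4]=[CH2:8].NC(=O)[CH:7]=[CH2:3]>>CC(=O)O[C@H:9]1[CH:6]=[CH:4][CH2:8][CH2:3][C@H:7]1C(N)=O`. On the meta paths C8-C7 and C9-C3 form, as in `CC(=O)O/[CH:9]=[CH:6]/[CH:4]=[CH2:8].NC(=O)[CH:7]=[CH2:3]>>CC(=O)O[C@@H:9]1[CH:6]=[CH:4][CH2:8][C@H:7](C(N)=O)[CH2:3]1`. Each pairing then comes under two names, endo and exo, with the same bonds and a different stereoisomer at the end. The endo ortho path leads to `CC(=O)O[C@H:9]1[CH:6]=[CH:4][CH2:8][CH2:3][C@H:7]1C(N)=O` and the exo ortho path to `CC(=O)O[C@H:9]1[CH:6]=[CH:4][CH2:8][CH2:3][C@@H:7]1C(N)=O`. The endo meta path leads to `CC(=O)O[C@@H:9]1[CH:6]=[CH:4][CH2:8][C@H:7](C(N)=O)[CH2:3]1` and the exo meta path to `CC(=O)O[C@@H:9]1[CH:6]=[CH:4][CH2:8][C@@H:7](C(N)=O)[CH2:3]1`. A ring of six carbons closes in each product. C4-C6 rises to a double bond, and C8-C4, C6-C9 and C7-C3 each drop to a single bond. At every transition state the reacting atoms form a ring of six atoms, and the amide carbonyl group is s-cis to the C7-C3 double bond.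

Questions stand open. How high is each barrier? Which of the four comes with the lowest? How far have the new bonds come at each saddle point, and how evenly?

I take the bonds before the energies, and I fix the yardstick now: the charges are IAO charges and the bond orders are of Wiberg's kind, in the IAO basis, at B3LYP-D3(BJ)/def2-SVP. I walk the meta pairing, with C8-C7 and C9-C3 as the bonds to watch. The two forming bonds have made 35% of their change in bond order on average at the transition state of the endo meta path. I move to the exo name. The two forming bonds have made 35% of their change in bond order on average at the transition state of the exo meta path. Now the ortho pairing, with C8-C3 and C9-C7 to watch. The two forming bonds have made 35% of their change in bond order on average at the transition state of the endo ortho path. I move to the exo name again. The two forming bonds have made 34% of their change in bond order on average at the transition state of the exo ortho path. Stepping back, the transition state is early in all four paths.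

That brings me to the heights of the four saddle points. Energies are given in electronic energy at ωB97M-V/def2-TZVP//B3LYP-D3(BJ)/def2-SVP in the gas phase, unless something else is named, and a barrier is counted from the separated molecules. The calculation lays the four paths out in rising order of the barrier in electronic energy above the separated molecules at ωB97M-V/def2-TZVP//B3LYP-D3(BJ)/def2-SVP in the gas phase: the endo ortho path, 14.0 kcal/mol; the endo meta path, 16.4 kcal/mol, and the exo ortho path, 17.3 kcal/mol, about the same; the exo meta path, 19.0 kcal/mol.

I compare the two endo paths now: the endo ortho path is favoured over the endo meta path, of the paths computed. In numbers, the barrier in electronic energy above the separated molecules at ωB97M-V/def2-TZVP//B3LYP-D3(BJ)/def2-SVP in the gas phase of the endo meta path lies 2.4 kcal/mol above that of the endo ortho path. Keeping the ortho pairing and changing the name, the barrier in electronic energy above the separated molecules at ωB97M-V/def2-TZVP//B3LYP-D3(BJ)/def2-SVP in the gas phase of the exo ortho path lies 3.3 kcal/mol above that of the endo ortho path. Changing both, the barrier in electronic energy above the separated molecules at ωB97M-V/def2-TZVP//B3LYP-D3(BJ)/def2-SVP in the gas phase of the exo meta path lies 5.0 kcal/mol above that of the endo ortho path.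

What differs at the saddle points themselves? I ask how evenly each pair of new bonds forms. In rising order of the synchronicity at the transition state: the endo ortho path, 0.71; the exo ortho path, 0.77; the exo meta path, 0.87, and the endo meta path, 0.90, about the same. Which new bond has come further on the endo ortho path? C8-C3 is further along than C9-C7 at the transition state of the endo ortho path.

Now the reacting carbons, the endo ortho path beside the endo meta path. On the endo ortho path the diene ends carry a charge of -0.25 e on C8 at the transition state of the endo ortho path and a charge of 0.07 e on C9. Its alkene carbons carry a charge of -0.24 e on C3 and a charge of -0.22 e on C7. On the endo meta path the diene ends carry a charge of -0.26 e on C8 at the transition state of the endo meta path and a charge of 0.07 e on C9. Its alkene carbons carry a charge of -0.19 e on C7 and a charge of -0.27 e on C3.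

I go on to the products. The endo meta path has a reaction energy on the endo meta path of -47.9 kcal/mol in electronic energy between the separate, relaxed molecules of the two sides at ωB97M-V/def2-TZVP//B3LYP-D3(BJ)/def2-SVP in the gas phase. The exo meta path has a reaction energy on the exo meta path of -48.3 kcal/mol in electronic energy between the separate, relaxed molecules of the two sides at ωB97M-V/def2-TZVP//B3LYP-D3(BJ)/def2-SVP in the gas phase. The endo ortho path has a reaction energy on the endo ortho path of -46.9 kcal/mol in electronic energy between the separate, relaxed molecules of the two sides at ωB97M-V/def2-TZVP//B3LYP-D3(BJ)/def2-SVP in the gas phase. The exo ortho path has a reaction energy on the exo ortho path of -49.9 kcal/mol in electronic energy between the separate, relaxed molecules of the two sides at ωB97M-V/def2-TZVP//B3LYP-D3(BJ)/def2-SVP in the gas phase.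

Does the reaction energy go along with the barrier here?

Among the four paths, in two of the three pairs that differ in both, the lower barrier in electronic energy above the separated molecules at ωB97M-V/def2-TZVP//B3LYP-D3(BJ)/def2-SVP in the gas phase goes with the higher reaction energy between the separate, relaxed molecules of the two sides, in the other one with the lower: the two do not go one way together; in two further pairs the barrier differs though the reaction energy does not.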